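Which groups sit on the reacting atoms of `CCOc1ccccc1-[n:4]1[n:1][n:7][c:5](C)[n:6]1>>CCOc1ccccc1[N-:4][N+:6]#[C:5]C.[N:1]#[N:7]`? N4 carries an aryl group, a benzene ring with an ethoxy group on the carbon next to the one joined to N4. C5 carries a methyl group. N1, N7 and N6 carry no group at all: each of these three nitrogens is bonded within the ring alone.

As drawn, from left to right, this step is a loss of dinitrogen from a 2,5-disubstituted tetrazole to a nitrile imine.

How are these atoms linked in the reactant, `CCOc1ccccc1-[n:4]1[n:1][n:7][c:5](C)[n:6]1`? The tetrazole ring has five members, four nitrogens and one carbon. Going round it from the nitrogen that bears the aryl group, the atoms run N4, N1, N7, C5, N6 and back to N4. N4 therefore has N1 and N6 as its ring neighbours, and C5 has N7 and N6. The reactant is drawn with no formal charge on any atom.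

Which bonds break? Two bonds of the ring break, N4-N1 and C5-N7. These two bonds are the ones that hold the pair N1 and N7 in the ring. Cutting both releases that pair as `[N:1]#[N:7]`, with N1-N7 now a triple bond.

Which links stay? N4 stays bonded to N6, and C5 stays bonded to its methyl group. The ethoxy group, the benzene ring and the link from that ring to N4 appear unchanged on the right of the arrow.

What is new in the other product? The open chain `C[C:5]#[N+:6][N-:4]c1ccccc1OCC` has a triple bond between C5 and N6. N6 now bears a formal positive charge, and N4, bonded to the aryl group and to N6, bears a formal negative charge.

On geometries from B3LYP-D3(BJ)/def2-SVP throughout: electronic energies in the gas phase, with barriers from the reactant at its lowest located minimum.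

At B3LYP-D3(BJ)/def2-SVP this step's barrier is 38.2 kcal/mol, at ωB97M-V/def2-TZVP 47.3 kcal/mol: a move by +9.1 kcal/mol. Of its class 125 steps are computed alike: for them that move has a median of +7.9 kcal/mol, and eight of ten lie between +6.8 kcal/mol and +9.0 kcal/mol: this step lies over the upper end of that span. Add the class's median to a barrier at B3LYP-D3(BJ)/def2-SVP: in eight of ten or more of these steps the sum lay within 1.1 kcal/mol of the barrier at ωB97M-V/def2-TZVP; on a next step of the class allow for as much. Held against this step: the sum, 46.1 kcal/mol, lies 1.2 kcal/mol from the barrier at ωB97M-V/def2-TZVP, 47.3 kcal/mol: outside the allowance.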